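Exam question: what happens, bond by bond, in the step `c1ccc([N-:1][N+:2]#[CH:3])cc1.C[C:9](C)=[CH2:5]>>C[C:9]1(C)[N:1](c2ccccc2)[N:2]=[CH:3][CH2:5]1`, and how high is its barrier?

Answer: the bonds change in a ring of five atoms, N1, N2, C3, C5 and C9. As drawn, from left to right, this step is a 1,3-dipolar cycloaddition of a nitrile imine to an alkene. Partner A is `[CH:3]#[N+:2][N-:1]c1ccccc1`, which bears N1, N2 and C3, and partner B is `[CH2:5]=[C:9](C)C`, which bears C5 and C9.

Read from the drawing, C3-C5 and N1-C9 are the two bonds that form. C3-N2 drops to a double bond, and C5-C9 drops to a single bond. N1 carries the phenyl group, C9 carries two methyl groups, C5 is a methylene end and C3 carries one hydrogen. Two things stay open: how far has each new bond come at the transition state, and which of them changes first?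

How long are the new bonds at the saddle point? The optimised structure has lengths of 2.29 Å for C3-C5 and 2.62 Å for N1-C9 at the transition state. The path then reaches a C3-C5 distance of 1.50 Å at the product end of the path and an N1-C9 distance of 1.50 Å.

Charges are IAO charges and bond orders are Wiberg bond orders in the IAO basis, at B3LYP-D3(BJ)/def2-SVP. How far has each new bond come? C3-C5 stands at 25% of its change in bond order at the transition state, and N1-C9 stands at 15% of its change in bond order. On average the two forming bonds stand at 20% of their change in bond order, and the transition state is early. How much of the old bonding remains there? Among the bonds already in the partners stand C3-N2 with a bond order of 2.13 at the transition state, C5-C9 with a bond order of 1.66 and N2-N1 with a bond order of 1.40.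

The saddle point has a single imaginary frequency of 346i cm-1. C3-C5 makes up 83% of the stretching of the two forming bonds in the imaginary mode. Along the path C3-C5 changes before N1-C9, and along the path the bonds change in one stage.

Which partner gives electrons? Partner B has given up 0.04 e of charge at the transition state, and partner A has taken up 0.04 e of charge at the transition state. For the frontier orbitals, the gap from the HOMO of partner A to the LUMO of partner B at B3LYP-D3(BJ)/def2-SVP, 6.4 eV, is larger than the gap from the HOMO of partner B to the LUMO of partner A at B3LYP-D3(BJ)/def2-SVP, 5.2 eV.

Energies come next. The level is M06-2X/def2-TZVP//B3LYP-D3(BJ)/def2-SVP in the gas phase, the energies are given in free energy (harmonic, 1 M) and a barrier is counted from the separated molecules, unless something else is named. What does it cost to bend each partner into shape? In the calculation, the electronic distortion energy of partner B at B3LYP-D3(BJ)/def2-SVP in the gas phase, 3.7 kcal/mol, is smaller than that of partner A, 10.1 kcal/mol. For the electronic barrier, the 10.1 kcal/mol of electronic energy to distort partner A, the 3.7 kcal/mol of electronic energy to distort partner B and the electronic interaction energy of -11.2 kcal/mol between them add up to the barrier of 2.6 kcal/mol in electronic energy above the separated molecules at B3LYP-D3(BJ)/def2-SVP in the gas phase.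

How high is the step's barrier in free energy? The calculation gives an 18.8 kcal/mol barrier at M06-2X/def2-TZVP//B3LYP-D3(BJ)/def2-SVP in the gas phase, in free energy (harmonic, 1 M), above the separated molecules. Where does the step end? It ends with a -45.6 kcal/mol reaction energy at M06-2X/def2-TZVP//B3LYP-D3(BJ)/def2-SVP in the gas phase, in free energy (harmonic, 1 M), between the separate, relaxed molecules of the two sides.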